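`c1ccc([CH:1]=[N+:2]=[N-:4])cc1.FC(F)[C:6]#[CH:9]>>FC(F)[C:6]1=[CH:9][C@@H:1](c2ccccc2)[N:2]=[N:4]1`

`CC(=O)[CH:1]=[N+:2]=[N-:4].FC(F)[C:6]#[CH:9]>>CC(=O)[C@H:1]1[N:2]=[N:4][C:6](C(F)F)=[CH:9]1`

Read from left to right, both reactions drawn here are of one class: each is a 1,3-dipolar cycloaddition of a diazo compound to an alkyne.

In both reactions the alkyne is the same: C9 is a terminal carbon bearing one hydrogen, it is triple-bonded to C6, and C6 bears a difluoromethyl group. The other partner in both is a diazo compound with the chain C1, N2, N4, in which C1 bears one hydrogen, N2 carries the formal positive charge and N4 the formal negative charge. Two bonds form, C1-C9 and N4-C6, and no bond breaks as drawn. C1-N2 drops to a single bond, and C9-C6 drops to a double bond. The one group that differs stands on C1: the phenyl member has a phenyl ring there, and the acetyl member has an acetyl group, attached through its carbonyl carbon. This group therefore sits directly on a reacting atom, one that gains a bond. Each product is a ring of five atoms, C1, N2, N4, C6 and C9, with a double bond between N2 and N4 and another between C6 and C9. In the ring, C1 is a stereocentre bearing hydrogen and the varied group, and C6 keeps the difluoromethyl group.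

Gaps of 1.0 kcal/mol or less are left uncalled; one set of geometries, from the gas phase, serves both media; both members' barriers are counted from the separated molecules; the numbers compared are electronic energies at B3LYP-D3(BJ)/def2-SVP. The phenyl member comes to a barrier of 9.5 kcal/mol in the gas phase, the acetyl member to one of 11.8 kcal/mol: the phenyl member has the lower one, by 2.3 kcal/mol. In a conductor-like polarizable continuum model of acetonitrile the barrier is 10.2 kcal/mol for the phenyl member and 14.0 kcal/mol for the acetyl member, a gap of 3.8 kcal/mol with the phenyl member as the lower. From the gas phase to the conductor-like model of acetonitrile the phenyl member's barrier moves by +0.7 kcal/mol and the acetyl member's by +2.2 kcal/mol; taken as the acetyl member's barrier less the phenyl member's, the gap is +2.3 kcal/mol in the gas phase and +3.8 kcal/mol in the conductor-like model of acetonitrile, a move of 1.5 kcal/mol. With 326 pairs of 312 reactions of this class counted, barriers move by 1.5 kcal/mol in the median, gaps by 0.6 kcal/mol, each taken without its sign; in eight of ten pairs the gap moves by 1.4 kcal/mol at most; among the 225 pairs with a called gap in the gas phase the order is the same in the conductor-like model of acetonitrile for 203, the other way round for 1 and too close to call for 21; the count holds this pair too. With a further pair of the class in view, carry the gap over from the gas phase to the conductor-like model of acetonitrile unchanged and allow 1.4 kcal/mol, which covers eight cases of ten; against a gap's 0.6 kcal/mol, a barrier's own median move is 1.5 kcal/mol: twice as much or more; how true the continuum model is lies outside these numbers. With 1.5 kcal/mol, the move of this pair's gap lies beyond the 1.4 kcal/mol that eight of ten keep; and the order stands: the lower barrier is the phenyl member's in the gas phase and in the conductor-like model of acetonitrile.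

How often such an estimate holds was counted on some computed cases of the class; for further cases it may hold less often.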